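`C=C[C:6](C(=O)OC)=[N+:3]=[N-:2].FC(F)(F)[C:4]#[CH:5]`

The ring of reacting atoms at the saddle point has five members, C6, N3, N2, C4 and C5, and it belongs to this step: `C=C[C:6](C(=O)OC)=[N+:3]=[N-:2].FC(F)(F)[C:4]#[CH:5]>>C=C[C@@:6]1(C(=O)OC)[N:3]=[N:2][C:4](C(F)(F)F)=[CH:5]1`.

As drawn, from left to right, this step is a 1,3-dipolar cycloaddition of a diazo compound to an alkyne.

The diazo compound is `C=C[C:6](=[N+:3]=[N-:2])C(=O)OC`. Its carbon C6 is doubly bonded to N3, and N3 is doubly bonded to N2; N3 bears the formal positive charge and N2 the formal negative charge. Beyond this chain of three atoms, C6 carries two groups, a vinyl group and a methyl ester group, each joined to C6 through one of its own carbons. The alkyne is `[CH:5]#[C:4]C(F)(F)F`. Its triple bond joins C4 and C5. C4 carries the trifluoromethyl group, and C5 carries a hydrogen atom as its sole substituent.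

C6 and N2 are the two ends of the chain C6, N3, N2, and C4 and C5 are the two ends of the triple bond. Between these ends, two bonds form, C6-C5 and N2-C4. The carbon of the diazo compound thus becomes attached to the alkyne carbon with the hydrogen atom, and the terminal nitrogen to the alkyne carbon with the trifluoromethyl group.

C6-N3 drops to a single bond. C5-C4 is a triple bond in the alkyne and a double bond in the product. N3-N2 is drawn as a double bond on both sides of the arrow.

Every atom of both reactants stands in the product, `C=C[C@:6]1(C(=O)OC)[CH:5]=[C:4](C(F)(F)F)[N:2]=[N:3]1`, and neither formal charge remains there. As drawn, this molecule holds a five-membered ring, which runs C6, N3, N2, C4, C5 and back to C6. C6 now has four single bonds: to N3, to C5, to the vinyl group and to the ester group. It is drawn as a stereocentre. The trifluoromethyl group stays on C4, and the hydrogen atom stays on C5. The double bond of the vinyl group and the ester group appear unchanged in the product.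

Energies are electronic, at B3LYP-D3(BJ)/def2-SVP in the gas phase, counted from the complex of the two partners; how far a bond has come means the share made of its change in Wiberg bond order between the path's two ends. 20.0 kcal/mol is the barrier, -34.4 kcal/mol the reaction energy. At the saddle point C6-C5 measures 2.22 Å (bond order 0.31) and N2-C4 measures 2.20 Å (bond order 0.29). The 233 steps of its class, computed alike, have a median of 27% for how far the two forming bonds have come at the saddle point, and eight of ten lie between 23% and 30%; here it is 29% on the mean: this step lies at the upper edge of that span, within a point of its end. Halved at the median of their reaction energies, -44.0 kcal/mol, these steps show a median of 25% at the saddle points of the more downhill half and of 28% in the other half: in this class the bonds have come less far at the saddle points of the more downhill steps; this step is of the less downhill half. Three classes, computed alike and ordered by their median reaction energies, each with that median and, behind it, the median of how far the bonds have come at its saddle points: this step's own class, 233 steps: -44.0 kcal/mol, 27%; 415 steps of the kind a 1,3-dipolar cycloaddition of a nitrone to an alkene: -20.9 kcal/mol, 39%; 45 steps of the kind a loss of dihydrogen from a cyclohexa-1,4-diene to an arene: -3.4 kcal/mol, 47%. Eight of ten or more of the steps of this step's class keep within 4 points of its median; allow for as much on a next step of the class; less far the more downhill that next step is.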